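On seeing `c1(sc(nn1)-c1n(C)nc([c:5]1[Cl:1])CC)SCCCCC.C[S-:4]>>C(CCCC)Sc1nnc(s1)-c1n(C)nc(CC)[c:5]1[S:4]C.[Cl-:1]`, the forecaster thought C5 an electron-rich carbon and a poor site for anionic attack. The change drawn is an attack by an anion at a halogen-bearing aromatic carbon.

The drawn substrate deserves a careful look. C5 belongs to a five-membered ring with two adjacent nitrogens, one of which carries a methyl group, and C5 bears Cl1. One ring neighbour of C5 bears an ethyl group. The other bears a second five-membered ring, which holds two nitrogens and a sulfur and carries a pentylthio chain. The negative charge of the methanethiolate is drawn on S4. Between the two sides, C5-S4 forms and C5-Cl1 breaks.

What could help an incoming anion at such a carbon? The forecaster reasoned that neither nitrogen of that ring could take up the negative charge directly. It reasoned that the only real help would come from the attached electron-poor ring. That ring should spread the developing charge onto its own nitrogens.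

How stretched should the two changing bonds be at the transition state? The forecaster expected both to be considerably stretched. Sulfur and chlorine should each stay partly bonded to C5. The forecaster argued that a large, soft thiolate would need no close approach.

And how high should the barrier be? The forecaster assumed that the localised thiolate charge would have to spread into a poorly accepting ring. It reasoned that the attached ring would ease the climb, and it judged that the entropy cost would be small.

What has to be known before any of this can be judged? The height of the barrier comes first, then the state of each bond at the saddle point. Gas-phase free energy (1 atm, 298 K, Grimme's treatment of low modes) is meant, counted from the two partners' complex. The source of energies and structures is the neural network potential OrbMol v2.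

For this step the calculation arrives at a barrier that comes to 19.1 kcal/mol. The blind guess of 26.0 kcal/mol for the barrier ended up 6.9 kcal/mol too high. The barrier starts from a single arrangement and conformer of the partners, and a lower one is not ruled out.

What separates the two sides of the step? Here the calculation returns a reaction energy that comes to -31.1 kcal/mol between the two end minima, the products lying together as one complex.

Next come the bonds. How much of each is present at the saddle point, and in which direction does charge shift? GFN2-xTB supplied charges and Wiberg bond orders. The saddle point carries a C5-S4 bond order of 0.43 in the transition structure beside a C5-Cl1 bond order of 0.88. On charge, the methanethiolate has given up electron density at the saddle point, and the substrate has taken up electron density at the saddle point.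

The distances are what remain to be checked. What separates S4 from C5? The optimised structures give C5-S4 of length 1.75 Å at the end of the path, and they give C5-S4 at 2.28 Å in the transition structure. The guess of 2.22 Å for C5-S4 ended up 0.06 Å too short.

And what of the bond to chlorine? The structures show C5-Cl1 measuring 1.72 Å at the path's reactant end, and they show C5-Cl1 measuring 1.82 Å at the transition state. The guess of 2.13 Å for C5-Cl1 was 0.31 Å too long. The potential imitates ωB97M-V with def2-TZVPD. A correction fitted to DFT on steps of this kind lowered the energy of the saddle point by three tenths of a kcal/mol.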